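`N[NH:7][CH2:6][C@@H:4](N)[OH:8]`

The question is what barrier a rearrangement of one molecule has in two kinds of calculation on one set of geometries, where that barrier stands in the step's class, and what to allow for on a next step of the class. The bonds to be made are C4-N7 and C6-O8, and the bonds to be broken are C4-O8 and C6-N7, in the step `N[NH:7][CH2:6][C@@H:4](N)[OH:8]>>N[NH:7][C@@H:4](N)[CH2:6][OH:8]`. In this step a carbon-nitrogen bond forms, a carbon-oxygen bond forms, a carbon-nitrogen bond breaks and a carbon-oxygen bond breaks; the steps of its class, steps that start from one molecule, taken from two public data sets and computed anew, all share this pattern of bonds between the same elements. Of a structure only the changing bonds, and which of them have an atom in common, decide on membership; 10 non-hydrogen atoms is the largest member's size. The reactant `N[NH:7][CH2:6][C@@H:4](N)[OH:8]` is an open molecule with a chain of two carbons, C4 and C6. C6 is a methylene carbon and bears N7. N7 carries one hydrogen and a terminal amino group. C4 is a stereocentre and bears a hydrogen, an amino group and the hydroxyl oxygen O8. N7 and O8 stand on neighbouring carbons. At the saddle point the reacting atoms C4, N7, C6 and O8 form a ring of four atoms. In the product `N[NH:7][C@@H:4](N)[CH2:6][OH:8]`, C4-N7 is the new bond at the stereocentre, which now bears N7, the amino group and a hydrogen, and C6-O8 is the new bond at the methylene carbon, which now bears the hydroxyl group. Both barriers are electronic energies in the gas phase, counted from the minimum at the reactant end of the path, on geometries from B3LYP-D3(BJ)/def2-SVP. 89.5 kcal/mol at B3LYP/def2-SVP, 89.0 kcal/mol at B3LYP-D3(BJ)/def2-SVP: this step's barrier moves by -0.5 kcal/mol between the two. In its class, 107 steps computed alike, the same change comes to -0.2 kcal/mol in the median and to between -0.8 kcal/mol and +0.3 kcal/mol in eight of ten: this step lies inside that span. A small median move, -0.2 kcal/mol: the allowance is what to mind; take the barrier at B3LYP/def2-SVP of a next step computed alike and add the median of its class; the barrier at B3LYP-D3(BJ)/def2-SVP should lie within 0.6 kcal/mol of that: of the steps counted, eight of ten or more bear that out. Taken as it is, this step's barrier at B3LYP/def2-SVP misses the one at B3LYP-D3(BJ)/def2-SVP by 0.5 kcal/mol; with the median added it reads 89.3 kcal/mol and misses by 0.3 kcal/mol: within the allowance. The 107 steps counted include this step.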